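What sits at the reacting atoms of `CO[B:8](OC)[C@H:3]1[CH:1]=[CH:2][CH:5]=[C:7]1Cl>>CO[B:8](OC)[C@@H:1]1[CH:3]=[C:7](Cl)[CH:5]=[CH:2]1`?

The step drawn here, read from left to right, is a [1,5]-sigmatropic shift of a boryl group around a cyclopentadiene ring.

In the reactant, B8 has three bonds: one to the ring carbon C3 and one to each of two methoxy groups. C3 also bears one hydrogen, and it is the one saturated carbon of the five-membered ring. Its two ring neighbours differ. C1 bears one hydrogen, and C7 bears the chlorine.

Where are the double bonds of the reactant? The ring has two, C1-C2 and C5-C7, joined by the single bond C2-C5.

Which bonds change? B8-C3 breaks and B8-C1 forms. C1-C2 drops to a single bond, C5-C7 drops to a single bond, C3-C7 rises to a double bond and C2-C5 rises to a double bond.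

What does each reacting atom bear in the product `CO[B:8](OC)[C@H:1]1[CH:2]=[CH:5][C:7](Cl)=[CH:3]1`? C1 is now the saturated ring carbon, with the boron group and one hydrogen. C3 bears one hydrogen and stands in the new double bond to the chlorine-bearing C7.

On geometries from B3LYP-D3(BJ)/def2-SVP throughout: electronic energies in the gas phase, with barriers from the reactant at its lowest located minimum.

This step's barrier is 15.2 kcal/mol at B3LYP-D3(BJ)/def2-SVP and 14.3 kcal/mol at ωB97M-V/def2-TZVP: it moves by -0.9 kcal/mol.

In its class the 92 steps computed alike have a median move of -0.7 kcal/mol; eight of ten of those steps lie between -2.2 kcal/mol and +0.2 kcal/mol: this step lies inside that span.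

The class's median move, -0.7 kcal/mol, is smaller than the allowance, so it is the allowance that counts; for a next step computed alike, put the ωB97M-V/def2-TZVP barrier at the B3LYP-D3(BJ)/def2-SVP barrier plus the class's median, allowance 1.5 kcal/mol: in the class itself that held for eight of ten or more of the steps.

Before anything is added, this step's two barriers stand 0.9 kcal/mol apart; the class's median added gives a sum of 14.5 kcal/mol, 0.2 kcal/mol away: within the allowance.

This step is one of the 92 steps counted.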